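Notes on this one, reading the drawing: `C[SiH:3](C)[C@H:2]1[CH:9]=[CH:6][CH:1]=[C:4]1c1ccccc1F>>C[SiH:3](C)[C@@:4]1(c2ccccc2F)[CH:2]=[CH:9][CH:6]=[CH:1]1`. In the reactant C2 is the one saturated ring carbon, drawn as a stereocentre; it bears a hydrogen and the dimethylsilyl group. The silicon is Si3, and it keeps its own hydrogen and its two methyl groups on both sides of the arrow. C2 is bonded to C4, which carries an ortho-fluorophenyl group and no hydrogen. The ring is five-membered and all carbon, and the three remaining ring positions, C9, C6 and C1, each carry one hydrogen. As drawn, from left to right, this step is a [1,5]-sigmatropic shift of a silyl group around a cyclopentadiene ring.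

Now the bonds, going round the ring of the reactant. Its two ring double bonds are C6-C9 and C4-C1, linked through the single bond C1-C6, and C2 closes the ring between C9 and C4. Si3-C2 breaks. Si3-C4 forms, at the carbon that holds the aryl group, one ring bond away from C2. Four ring bonds change order in the same step. C2-C9 rises to a double bond. C1-C6 rises to a double bond. C4-C1 drops to a single bond. C6-C9 drops to a single bond. The phenyl ring stays on C4 throughout, with its fluorine in place.

New in the product: C4 is now the saturated ring carbon, holding the dimethylsilyl and ortho-fluorophenyl groups on one centre, and C2 is a doubly bonded ring carbon with its one hydrogen.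

Both barriers are electronic energies in the gas phase, counted from the reactant at its lowest located minimum, on geometries from B3LYP-D3(BJ)/def2-SVP. 17.5 kcal/mol at B3LYP/def2-SVP, 17.5 kcal/mol at B3LYP-D3(BJ)/def2-SVP: this step's barrier moves by 0.0 kcal/mol between the two. Its class, 212 steps computed alike, has a median of -0.4 kcal/mol for that change, with eight of ten from -1.1 kcal/mol to +0.4 kcal/mol: this step lies inside that span. A small median move, -0.4 kcal/mol: on a next step of this class computed alike allow for 0.8 kcal/mol around the barrier at B3LYP/def2-SVP with the median added: so near the sum came to the barrier at B3LYP-D3(BJ)/def2-SVP in eight of ten or more of these steps. This step's own sum, 17.1 kcal/mol, misses its barrier at B3LYP-D3(BJ)/def2-SVP by 0.4 kcal/mol: within the allowance.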